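What is the barrier of the step `Cl[C:2]#[N+:4][N-:8]c1ccccc1.C[C:9]#[C:7]C(F)F>>C[c:9]1[n:8](-c2ccccc2)[n:4][c:2](Cl)[c:7]1C(F)F`, and what does its transition state look like?

The forecaster could see the structures and the bonds that change, and it could see no number of the calculation. The step drawn here, read from left to right, is a 1,3-dipolar cycloaddition of a nitrile imine to an alkyne. Partner A is `Cl[C:2]#[N+:4][N-:8]c1ccccc1`, which bears C2, N4 and N8, and partner B is `C[C:9]#[C:7]C(F)F`, which bears C7 and C9. In partner A, C2 bears the chlorine and N8 bears the phenyl group, with N4 between them. In partner B, C9 bears the methyl group and C7 bears the difluoromethyl group, and the triple bond joins the two. The bonds C2-C7 and N8-C9 form, and the drawn product is a five-membered ring of C2, N4, N8, C9 and C7.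

The forecaster reasoned, probably mistakenly, that C7 would be the electron-poor end of the alkyne because of its difluoromethyl group, which tends instead to make the far carbon, C9, the electron-poor end. It also reasoned that C2 would be the nucleophilic end of the dipole. The forecaster concluded that C2 should attack C7 and that N8 should close onto C9. The forecaster expected both forming bonds to be still long at the transition state, with N8-C9 the longer of the two. It concluded that the transition state would be early. For the barrier, the forecaster argued that the acceptor on the alkyne and the electron-rich carbon end of the dipole would lower the gap between the reacting orbitals. It expected the two substituents flanking the forming bonds to add some cost.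

The calculation finds a saddle point with a single imaginary frequency of 232i cm-1, and the path runs in one stage. Of the stretching of the two forming bonds in the imaginary mode, C2-C7 makes up 66%.

Now the distance at the chlorine-bearing carbon: the optimised structure has C2-C7 measuring 2.36 Å at the transition state. The forecast of 2.25 Å for C2-C7 turned out 0.11 Å too short, which counts as a hit. The same bond in the finished ring appears as C2-C7 measuring 1.42 Å at the product end of the path. At the phenyl-bearing nitrogen the saddle point has N8-C9 measuring 2.60 Å at the transition state. The forecast of 2.48 Å for N8-C9 turned out 0.12 Å too short, which counts as a hit. The closed ring has N8-C9 measuring 1.37 Å at the product end of the path.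

The next question is how the bonding stands at the saddle point, and the charges are IAO charges and the bond orders are of Wiberg's kind, in the IAO basis, at B3LYP-D3(BJ)/def2-SVP. The two new contacts show a bond order of 0.18 for C2-C7 at the transition state and a bond order of 0.13 for N8-C9. The old framework still has a bond order of 1.43 for N4-N8, a bond order of 2.02 for C2-N4 and a bond order of 2.59 for C7-C9. On the scale from reactant to product, C2-C7 has covered 14% of the way to its product bond order, and N8-C9 has covered 10% of the way to its product bond order. On average the two forming bonds stand at 12% of their change in bond order. The blind forecast that the transition state would be early holds: the transition state is early.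

The charges of the reacting atoms come from the same analysis. The terminal carbon of partner A carries a charge of -0.13 e on C2 at the reactant end of the path and a charge of -0.06 e on C2 at the transition state. The terminal nitrogen of partner A carries a charge of -0.18 e on N8 at the reactant end of the path and a charge of -0.18 e on N8 at the transition state. Across the two molecules, the saddle point shows a net charge of 0.02 e on partner A at the transition state and a net charge of -0.02 e on partner B at the transition state.

Turning to the energies, what follows is free energy (harmonic, 1 M) at B3LYP-D3(BJ)/def2-TZVP on geometries from B3LYP-D3(BJ)/def2-SVP in the gas phase, with each barrier counted from the complex of the two partners, wherever nothing else is named. On the orbital side of the two partners, the gap from the HOMO of partner A to the LUMO of partner B at B3LYP-D3(BJ)/def2-SVP, 6.4 eV, is larger than the gap from the HOMO of partner B to the LUMO of partner A at B3LYP-D3(BJ)/def2-SVP, 5.4 eV. Between the two ends of the path lies a -91.1 kcal/mol reaction energy between the minima at the two ends of the path, in free energy (harmonic, 1 M) at B3LYP-D3(BJ)/def2-TZVP//B3LYP-D3(BJ)/def2-SVP in the gas phase. The climb to the saddle point comes out as a 10.8 kcal/mol barrier above the complex of the two partners, in free energy (harmonic, 1 M) at B3LYP-D3(BJ)/def2-TZVP//B3LYP-D3(BJ)/def2-SVP in the gas phase. The blind forecast of 16.0 kcal/mol for the barrier in free energy (harmonic, 1 M) above the complex of the two partners at B3LYP-D3(BJ)/def2-TZVP//B3LYP-D3(BJ)/def2-SVP in the gas phase turned out 5.2 kcal/mol too high. For steps much like this one the more reliable ωB97M-V/def2-TZVP puts the reaction energy about 11 kcal/mol lower than B3LYP-D3(BJ)/def2-TZVP does, which would make it about -102 kcal/mol in free energy for this step.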